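Let us read the two drawings side by side: `N[CH:9]=[CH2:2]` and `C=N[C:6](=[CH2:4])[CH3:8]`. In the enamine, C9 carries the amino group and is double-bonded to the methylene carbon C2. In the other partner, C6 sits in the middle: it holds the nitrogen of the methylene imine group, a double bond to the methylene carbon C4, and the methyl carbon C8, one of whose hydrogens is H8. The product is one molecule, `C=N[C:6]([CH2:4][CH:9](N)[CH3:2])=[CH2:8]`.

What has to change between the drawings? C9-C4 forms and C2-H8 forms, while C8-H8 breaks. C9-C2 drops to a single bond, C4-C6 drops to a single bond, and C6-C8 rises to a double bond. The reacting atoms C2, H8, C8, C6, C4 and C9 make a ring of six atoms at the transition state. We have an ene-type hydrogen shift with a new carbon-carbon bond, and the amino group stands on the very carbon that takes that new bond.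

Our questions, then. How long are the three forming and breaking bonds at the saddle point? Has the hydrogen transfer come as far as the carbon-carbon bond? And what does the whole thing cost?

The energies are electronic energies at B3LYP-D3/TZVP in the gas phase, each side as the set optimised it, each molecule on its own: the energies and the saddle point come from the RGD1 data set, which assigned the saddle point to this reaction with a trained classifier and reports no path followed from it at a DFT level. Ours are the bond orders (Wiberg, IAO basis) and the IAO charges, at B3LYP-D3(BJ)/def2-SVP on the set's geometries.

The optimised saddle point has 1.29 Å for C2-H8 and 2.44 Å for C9-C4 and 1.52 Å for C8-H8 at the transition state. On the two bonds that hold the hydrogen we ask how they compare, and C8-H8 and C2-H8 are about equally far along at the transition state. In shares: C8-H8 stands at 63% of its change in bond order at the transition state, and C2-H8 stands at 59% of its change in bond order. Now the carbon-carbon bond: C9-C4 stands at 32% of its change in bond order. Set against the hydrogen transfer, C2-H8 is further along than C9-C4 at the transition state. How evenly do the three bonds change? The analysis of the bond orders yields a synchronicity of 0.81 at the transition state.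

Which side does the saddle point look like? We find that on average the three forming and breaking bonds stand at 51% of their change in bond order at the transition state, and the saddle point is central.

Now the energies. For the forward climb the computed value is a barrier of 35.3 kcal/mol above the separate reactants. How do the two sides compare? The result is a -16.4 kcal/mol reaction energy. For the way back, the calculation finds a 51.7 kcal/mol reverse barrier above the product.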